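`FC(F)(F)c1ccc(-c2cc[c:1]([N+:2]#[C-:9])cc2)cc1`

The reacting carbon C1 belongs to a benzene ring; its two ring neighbours each bear one hydrogen atom, and its third bond runs to N2, the nitrogen of an isocyano group whose terminal atom is C9. The step as drawn, with labels on the reacting atoms, is `FC(F)(F)c1ccc(-c2cc[c:1]([N+:2]#[C-:9])cc2)cc1>>FC(F)(F)c1ccc(-c2cc[c:1]([C:9]#[N:2])cc2)cc1`. The step drawn here, read from left to right, is a rearrangement of an isocyanide to a nitrile. The left-hand molecule is a biphenyl: two benzene rings joined by one carbon-carbon bond. One ring bears the isocyano group, and the ring carbon directly opposite that group carries the second ring. The second ring bears a trifluoromethyl group, three fluorine atoms on one carbon, directly opposite the bond between the rings. Within the isocyano group, N2 is drawn with a positive formal charge and C9 with a negative one, a triple bond joins them, and C9 has no other partner. The two formal charges cancel, and the molecule as a whole is neutral. The right-hand molecule is an isomer of the left-hand one: a biphenyl with a cyano group at C1. In this group C9 is the atom bonded to the ring, N2 is the terminal atom, and neither atom carries a formal charge. Two bonds change between the two sides. C1-C9 forms, a new bond between the ring carbon and the atom that was terminal on the left. C1-N2 breaks, and N2 keeps C9 as its sole partner. All energies are electronic energies in the gas phase; the geometries come from B3LYP-D3(BJ)/def2-SVP and stay the same at both levels; reaction energies are differences between the reactant and the product, each at its lowest located minimum. This step's reaction energy reads -19.2 kcal/mol at B3LYP-D3(BJ)/def2-SVP and -20.9 kcal/mol at B3LYP-D3(BJ)/def2-TZVP: a shift of -1.7 kcal/mol. Among the 192 steps counted for this class, the same change of level shifts the reaction energy by -1.6 kcal/mol in the median, by -1.7 kcal/mol to -1.3 kcal/mol in eight of ten; this step is among those counted and lies at the lower end of that span. Given a further step of the class, the reaction energy at B3LYP-D3(BJ)/def2-TZVP is estimated as the one at B3LYP-D3(BJ)/def2-SVP less 1.6 kcal/mol, allowing 0.3 kcal/mol, as far as that span reaches from the median; what the margin covers is the shift's spread among the counted steps, not the error of either level. Worked on this step, -19.2 kcal/mol less 1.6 kcal/mol makes -20.8 kcal/mol; the calculation at B3LYP-D3(BJ)/def2-TZVP has -20.9 kcal/mol, a gap of 0.1 kcal/mol, inside the margin.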